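`C=C/[CH:9]=[N+:4](/C)[O-:3].N#CC[CH:7]=[CH2:8]`

Notes to self on one step: a vinyl group sits on C9, a methyl group on N4 and a cyanomethyl group on C7 in `C=C/[CH:9]=[N+:4](/C)[O-:3].N#CC[CH:7]=[CH2:8]>>C=C[C@@H:9]1[N:4](C)[O:3][C@@H:7](CC#N)[CH2:8]1`. The step drawn here, read from left to right, is a 1,3-dipolar cycloaddition of a nitrone to an alkene. The left side has two molecules, both open chains. In the nitrone, C9 carries one hydrogen and is double-bonded to N4; N4 bears the formal plus charge, and O3, singly bonded to N4, bears the formal minus charge. The alkene is a terminal one: C7 carries one hydrogen and is double-bonded to C8, a methylene end. Its cyanomethyl group is a methylene carrying a cyano group. The right side has one neutral molecule, a five-membered ring that runs C9, N4, O3, C7, C8 and back to C9. New on the product side are C9-C8 and O3-C7. What is gone is the double bond in each partner: C9-N4 drops to a single bond, and C8-C7 drops to a single bond. In the product, C9 and C7 are stereocentres, each with one hydrogen and each drawn with a defined configuration. Each reaction energy is taken between the separate, relaxed molecules of the two sides; the comparison is of electronic energies in the gas phase; the two levels differ in how the energy is computed, not in the structures: the geometries are those of B3LYP-D3(BJ)/def2-SVP. The reaction energy of this step is -20.2 kcal/mol at B3LYP/def2-SVP, -26.9 kcal/mol at B3LYP-D3(BJ)/def2-SVP, a shift of -6.7 kcal/mol. Among the 482 steps counted for this class, the same change of level shifts the reaction energy by -7.4 kcal/mol in the median, by -9.0 kcal/mol to -6.1 kcal/mol in eight of ten; this step is among those counted and lies inside that span. As to a further step of the class, the class's rule gives that step's reaction energy at B3LYP-D3(BJ)/def2-SVP as the one at B3LYP/def2-SVP less 7.4 kcal/mol, allowing 1.6 kcal/mol, that span's farthest reach from its median; what the margin covers is the shift's spread among the counted steps, not the error of either level. On this step: -20.2 kcal/mol less 7.4 kcal/mol gives -27.6 kcal/mol; at B3LYP-D3(BJ)/def2-SVP the calculation gives -26.9 kcal/mol; the difference, 0.7 kcal/mol, is inside the margin.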